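In `Clc1ccc([S@:2]([CH2:5][CH:1]=[CH2:7])=[O:9])cc1` the sulfur S2 carries three groups: the oxygen O9, a chlorophenyl ring and an allyl chain. The chain is joined to sulfur through the methylene carbon C5, which is bonded to C1, and C1 is doubly bonded to the terminal carbon C7.

What has to change to reach `Clc1ccc([S:2][O:9][CH2:7][CH:1]=[CH2:5])cc1`? In the product the chain hangs on oxygen. C7-O9 forms and C5-S2 breaks. C7-C1 drops to a single bond and C1-C5 rises to a double bond. The S2-O9 link, drawn double in the reactant, is drawn single in the product. The chlorophenyl ring stays on sulfur throughout.

Which atoms take part at the saddle point? They are S2, O9, C7, C1 and C5, and there they form a ring of five atoms. The saddle point and the minima on both sides were optimised at B3LYP-D3(BJ)/def2-SVP, and every other level is a single point on those geometries.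

How high is the climb, and where does the product lie? A convention comes before the energies: unless something else is named, an energy here is an electronic energy at B3LYP-D3(BJ)/def2-SVP in the gas phase, and a barrier is counted from the reactant at its lowest located minimum. The calculation gives a barrier of 11.4 kcal/mol in electronic energy above the reactant at its lowest located minimum at B3LYP-D3(BJ)/def2-SVP in the gas phase. For the whole step it gives a reaction energy of -9.7 kcal/mol in electronic energy between the separate, relaxed molecules of the two sides at B3LYP-D3(BJ)/def2-SVP in the gas phase.

What does the same functional give with another basis set? The calculation gives a barrier of 13.4 kcal/mol in electronic energy above the reactant at its lowest located minimum at B3LYP/6-31G(d)//B3LYP-D3(BJ)/def2-SVP in the gas phase. Against the geometry's own level, going from B3LYP-D3(BJ)/def2-SVP to B3LYP/6-31G(d)//B3LYP-D3(BJ)/def2-SVP, in electronic energy in the gas phase, raises the barrier, counted from the reactant at its lowest located minimum, by 1.9 kcal/mol. The two sides are then separated by a reaction energy of -9.2 kcal/mol in electronic energy between the separate, relaxed molecules of the two sides at B3LYP/6-31G(d)//B3LYP-D3(BJ)/def2-SVP in the gas phase.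

What comes with a change of functional in that basis set? The calculation gives a barrier of 18.4 kcal/mol in electronic energy above the reactant at its lowest located minimum at M06-2X/6-31G(d)//B3LYP-D3(BJ)/def2-SVP in the gas phase. By the calculation, going from B3LYP-D3(BJ)/def2-SVP to M06-2X/6-31G(d)//B3LYP-D3(BJ)/def2-SVP, in electronic energy in the gas phase, raises the barrier, counted from the reactant at its lowest located minimum, by 6.9 kcal/mol. With it comes a reaction energy of -11.1 kcal/mol in electronic energy between the separate, relaxed molecules of the two sides at M06-2X/6-31G(d)//B3LYP-D3(BJ)/def2-SVP in the gas phase.

And the next functional and basis set? The calculation gives a barrier of 19.7 kcal/mol in electronic energy above the reactant at its lowest located minimum at ωB97X-D/6-311+G(d,p)//B3LYP-D3(BJ)/def2-SVP in the gas phase. Here going from B3LYP-D3(BJ)/def2-SVP to ωB97X-D/6-311+G(d,p)//B3LYP-D3(BJ)/def2-SVP, in electronic energy in the gas phase, raises the barrier, counted from the reactant at its lowest located minimum, by 8.2 kcal/mol. The calculation also gives a reaction energy of -6.3 kcal/mol in electronic energy between the separate, relaxed molecules of the two sides at ωB97X-D/6-311+G(d,p)//B3LYP-D3(BJ)/def2-SVP in the gas phase.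

One level remains. The calculation gives a barrier of 20.7 kcal/mol in electronic energy above the reactant at its lowest located minimum at PBE0-D3(BJ)/def2-TZVP//B3LYP-D3(BJ)/def2-SVP in the gas phase. For this one, going from B3LYP-D3(BJ)/def2-SVP to PBE0-D3(BJ)/def2-TZVP//B3LYP-D3(BJ)/def2-SVP, in electronic energy in the gas phase, raises the barrier, counted from the reactant at its lowest located minimum, by 9.2 kcal/mol. For the step as a whole the calculation gives a reaction energy of 3.0 kcal/mol in electronic energy between the separate, relaxed molecules of the two sides at PBE0-D3(BJ)/def2-TZVP//B3LYP-D3(BJ)/def2-SVP in the gas phase. Outside that comparison, ωB97M-V/def2-TZVP, which benchmarks usually find more accurate, gives this step a barrier of 23.8 kcal/mol and a reaction energy of +0.1 kcal/mol on the same geometries. In solution an allylic sulfoxide is as a rule more stable than its sulfenate, so that rearrangement usually runs slightly uphill.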